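Exam question: in the step `N#C[C:1]([CH:4]=[CH2:8])=[CH2:7].C[C:2](C1CC1)=[S:9]>>C[C@@:2]1(C2CC2)[CH2:7][C:1](C#N)=[CH:4][CH2:8][S:9]1`, which bonds change, what does the transition state look like, and how high is the barrier?

Two bonds have to form, C7-C2 and C8-S9, and none breaks outright. C2-S9 drops to a single bond. C7-C1 and C4-C8 each drop to a single bond, and C1-C4 rises to a double bond. As drawn, from left to right, this step is a hetero-Diels-Alder reaction of a diene with a thiocarbonyl compound. Partner A is `[CH2:8]=[CH:4][C:1](=[CH2:7])C#N`, which bears C1, C4, C7 and C8, and partner B is `C[C:2](=[S:9])C1CC1`, which bears C2 and S9.

What sits on the reacting atoms? C7 and C8 are the two methylene ends of partner A. The cyano group stands on C1, and C4 carries one hydrogen. In partner B, C2 bears a methyl group and a cyclopropyl group, and S9 is bonded to C2 alone. The product, `C[C@@:2]1(C2CC2)[CH2:7][C:1](C#N)=[CH:4][CH2:8][S:9]1`, has a six-membered ring holding S9, with the cyano group on C1.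

That leaves several open questions. Do the bonds change in a single passage? How far have the new bonds come at the saddle point? Which partner gives up charge? What does the passage cost?

On the first of these, along the path the bonds change in one stage. The saddle point has a single imaginary frequency of 387i cm-1. Its six reacting atoms form a ring, and the arrangement is endo, with cyclopropyl as the reference group. The optimised structure has 2.25 Å for C7-C2 and 2.55 Å for C8-S9 at the transition state. The path ends with a C7-C2 distance of 1.55 Å at the product end of the path and a C8-S9 distance of 1.85 Å.

How far has each bond come? Charges are IAO charges and bond orders are Wiberg bond orders in the IAO basis, at B3LYP-D3(BJ)/def2-SVP. The bond order of C7-C2 at the transition state, 0.35, and that of C8-S9, 0.32, are about the same. The two forming bonds have made 34% of their change in bond order on average at the transition state, and the transition state is early. Of the bonds already present in the partners, the same structure has C2-S9 with a bond order of 1.45 at the transition state and C1-C4 with a bond order of 1.27.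

Which way does the charge go? Partner A has given up 0.06 e of charge at the transition state, and partner B has taken up 0.06 e of charge at the transition state. And which of the two orbital gaps is the narrower? The gap from the HOMO of partner A to the LUMO of partner B at B3LYP-D3(BJ)/def2-SVP, 5.5 eV, is larger than the gap from the HOMO of partner B to the LUMO of partner A at B3LYP-D3(BJ)/def2-SVP, 3.7 eV.

Now the energies: the level is M06-2X/def2-TZVP//B3LYP-D3(BJ)/def2-SVP in the gas phase, the energies are given in free energy (harmonic, 1 M) and a barrier is counted from the separated molecules, unless something else is named. How high is the barrier? The calculation gives a 26.9 kcal/mol barrier at M06-2X/def2-TZVP//B3LYP-D3(BJ)/def2-SVP in the gas phase, in free energy (harmonic, 1 M), above the separated molecules.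

What does it cost to bend each partner into shape? The electronic distortion energy of partner B at B3LYP-D3(BJ)/def2-SVP in the gas phase, 8.8 kcal/mol, is smaller than that of partner A, 15.0 kcal/mol. The balance for the saddle point runs as follows: the 15.0 kcal/mol of electronic energy to distort partner A, the 8.8 kcal/mol of electronic energy to distort partner B and the electronic interaction energy of -16.3 kcal/mol between them add up to the barrier of 7.5 kcal/mol in electronic energy above the separated molecules at B3LYP-D3(BJ)/def2-SVP in the gas phase.

Where does the step end? It closes with a -18.8 kcal/mol reaction energy at M06-2X/def2-TZVP//B3LYP-D3(BJ)/def2-SVP in the gas phase, in free energy (harmonic, 1 M), between the separate, relaxed molecules of the two sides.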